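The azide `N#CC[N:6]=[N+:5]=[N-:1]` carries a cyanomethyl group on N6, with N5 between it and N1, and N1 stands bare at the end of the chain. The formal charges of the drawing sit on N5, positive, and on N1, negative. The alkyne `CC(C)OC[C:9]#[CH:4]` has a hydrogen on C4 and a methylene on C9, and that methylene leads to the ether oxygen and its isopropyl group.

Adding the azide chain across the triple bond joins N6 and N1 to the two alkyne carbons and closes a ring of five atoms. Two pairings can be drawn. In the substituted carbon at terminal nitrogen path, `N#CC[N:6]=[N+:5]=[N-:1].CC(C)OC[C:9]#[CH:4]>>CC(C)OC[c:9]1[n:1][n:5][n:6](CC#N)[cH:4]1`, N6-C4 forms, N1-C9 forms, and the product is `CC(C)OC[c:9]1[cH:4][n:6](CC#N)[n:5][n:1]1`. There C4 stands between the ring atoms C9 and N6, which bear the two substituents. In the substituted carbon at substituted nitrogen path, `N#CC[N:6]=[N+:5]=[N-:1].CC(C)OC[C:9]#[CH:4]>>CC(C)OC[c:9]1[n:6](CC#N)[n:5][n:1][cH:4]1`, N6-C9 forms, N1-C4 forms, and the product is `CC(C)OC[c:9]1[cH:4][n:1][n:5][n:6]1CC#N`. There C9 and N6 are directly bonded, and the two substituents stand on neighbouring ring atoms.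

The forecaster reasoned that the cyano group would make the azide the electrophilic reactant. It reasoned that the leading orbital interaction would then favour N1-C4 bonding and the path joining C9 to N6. The forecaster argued that on this same path the oxymethyl and cyanomethyl groups would have to pass each other in the transition state. It judged that this would outweigh the orbital bias, since both reactants should be only mildly polarized. The forecaster expected that the path placing the substituted carbon at the terminal nitrogen would have the lower barrier, and that the gap between the two barriers could be estimated in advance.

What follows is electronic energy at ωB97M-V/def2-TZVP on geometries from B3LYP-D3(BJ)/def2-SVP in the gas phase, with each barrier counted from the separated molecules, wherever nothing else is named. On the ordering of the two barriers, the blind forecast that the substituted carbon at terminal nitrogen path would have the lower barrier does not hold: the barrier in electronic energy above the separated molecules at ωB97M-V/def2-TZVP//B3LYP-D3(BJ)/def2-SVP in the gas phase on the substituted carbon at substituted nitrogen path, 14.3 kcal/mol, is lower than that on the substituted carbon at terminal nitrogen path, 17.6 kcal/mol. The blind forecast of 1.2 kcal/mol for the gap by which the substituted carbon at terminal nitrogen path would lie below the other, both barriers taken in electronic energy above the separated molecules at ωB97M-V/def2-TZVP//B3LYP-D3(BJ)/def2-SVP in the gas phase, came out 4.5 kcal/mol too large.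

In the calculation, the substituted carbon at substituted nitrogen path is favoured over the substituted carbon at terminal nitrogen path, of the paths computed, and the barrier in electronic energy above the separated molecules at ωB97M-V/def2-TZVP//B3LYP-D3(BJ)/def2-SVP in the gas phase of the substituted carbon at terminal nitrogen path lies 3.3 kcal/mol above that of the substituted carbon at substituted nitrogen path. For the reaction as a whole, the reaction energy in electronic energy between the separate, relaxed molecules of the two sides at ωB97M-V/def2-TZVP//B3LYP-D3(BJ)/def2-SVP in the gas phase on the substituted carbon at terminal nitrogen path, -75.3 kcal/mol, is higher than that on the substituted carbon at substituted nitrogen path, -78.6 kcal/mol.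

What distinguishes the two transition states? Charges are IAO charges and bond orders are Wiberg bond orders in the IAO basis, at B3LYP-D3(BJ)/def2-SVP. On their position along the path, the transition state is early in both paths. The two paths are about the same in the mean share of their change in bond order that the two forming bonds have made, the charge on N6 and the charge on N1, all at the transition state.

Within each path, the two forming bonds can be set beside each other. At the transition state of the substituted carbon at terminal nitrogen path, N1-C9 and N6-C4 are about equally far along, and at the transition state of the substituted carbon at substituted nitrogen path, N1-C4 and N6-C9 are about equally far along. Expressed as a single measure of balance, the synchronicity at the transition state of the substituted carbon at terminal nitrogen path, 0.99, is larger than that at the transition state of the substituted carbon at substituted nitrogen path, 0.93.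

Turning to the alkyne carbons, the calculation places -0.19 e on C4 at the transition state of the substituted carbon at terminal nitrogen path and -0.05 e on C9. The same two atoms then carry -0.22 e on C4 at the transition state of the substituted carbon at substituted nitrogen path and -0.01 e on C9.

Beside all this stands a second pair of barriers, where the barrier in electronic energy above the separated molecules at B3LYP-D3(BJ)/def2-SVP in the gas phase on the substituted carbon at substituted nitrogen path, 7.0 kcal/mol, is lower than that on the substituted carbon at terminal nitrogen path, 11.8 kcal/mol.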